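`CC(=O)N(C)[C:7]1=[C:2](C)[CH2:6][S@:5](=O)[O:9][CH2:3]1`

Start with the ring: at the saddle point of this step the reacting atoms C7, C2, C6, S5, O9 and C3 form a ring of six atoms, and the transition state is endo. Now read the step as drawn: `CC(=O)N(C)[C:7]1=[C:2](C)[CH2:6][S@:5](=O)[O:9][CH2:3]1>>CC(=O)N(C)[C:7]([C:2](C)=[CH2:6])=[CH2:3].O=[S:5]=[O:9]`. The step drawn here, read from left to right, is a retro-hetero-Diels-Alder loss of sulfur dioxide from a sultine to a diene.

What do you see as you go round the reactant? C7 carries the nitrogen of the amide group and is double-bonded to C2, which carries a methyl group. C6 is a methylene end joined to S5, and C3 is a methylene end joined to O9. Which bonds must go? Two break, C6-S5 and C3-O9. What becomes of the rest? C6-C2 rises to a double bond, C7-C3 rises to a double bond, C2-C7 drops to a single bond, and O9-S5 gains double-bond character.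

You have one set of geometries here: the saddle point and the minima on both sides were optimised at B3LYP-D3(BJ)/def2-SVP. The levels B3LYP/6-31G(d) and M06-2X/def2-TZVP are single points on those geometries. How high is this barrier, then? And how far does the number differ from level to level?

A word on the convention before any energy: here the level is B3LYP-D3(BJ)/def2-SVP in the gas phase, energies are told in electronic energy and a barrier is measured from the reactant at its lowest located minimum, save where something else is named.

Take the shifts one level at a time. What does the next level in line do? Set against B3LYP-D3(BJ)/def2-SVP, B3LYP/6-31G(d)//B3LYP-D3(BJ)/def2-SVP moves the barrier, counted from the reactant at its lowest located minimum, by 0.2 kcal/mol: the two values count as about the same; both barriers are in electronic energy in the gas phase. And the remaining level? Set against B3LYP-D3(BJ)/def2-SVP, M06-2X/def2-TZVP//B3LYP-D3(BJ)/def2-SVP raises the barrier, counted from the reactant at its lowest located minimum, by 4.8 kcal/mol; both barriers are in electronic energy in the gas phase.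

Where do the barriers themselves stand? On the geometries optimised at B3LYP-D3(BJ)/def2-SVP, the saddle point's and those of the minima on both sides, the barrier in electronic energy above the reactant at its lowest located minimum in the gas phase comes to 20.2 kcal/mol at B3LYP-D3(BJ)/def2-SVP, 20.0 kcal/mol at B3LYP/6-31G(d) and 25.0 kcal/mol at M06-2X/def2-TZVP.

Now turn to the far end of the path, where you have the diene `C=C(C)C(=C)N(C)C(C)=O` and `O=S=O` as separate molecules, set against the sultine `CC(=O)N(C)C1=C(C)C[S@](=O)OC1`. The calculation opens with an 18.1 kcal/mol reaction energy between the separate, relaxed molecules of the two sides, in electronic energy at B3LYP-D3(BJ)/def2-SVP in the gas phase. Next comes an 8.9 kcal/mol reaction energy between the separate, relaxed molecules of the two sides, in electronic energy at B3LYP/6-31G(d)//B3LYP-D3(BJ)/def2-SVP in the gas phase. The remaining level gives a 12.8 kcal/mol reaction energy between the separate, relaxed molecules of the two sides, in electronic energy at M06-2X/def2-TZVP//B3LYP-D3(BJ)/def2-SVP in the gas phase.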